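In the reaction as drawn, `[CH:6]#[N+:8][CH2-:2].COC(=O)[CH:3]=[C:9](C)C>>COC(=O)[C@@H:3]1[CH2:2][N:8]=[CH:6][C:9]1(C)C`, a methyl ester group sits on C3 of the alkene, and two methyl groups sit on its other carbon, C9, which bears no hydrogen, while C3 bears one. As drawn, from left to right, this step is a 1,3-dipolar cycloaddition of a nitrile ylide to an alkene.

The ylide `[CH:6]#[N+:8][CH2-:2]` is a chain of three atoms with N8 in the middle. C6, at one end, bears one hydrogen and is triply bonded to N8, which carries a formal positive charge. C2, at the other end, is a methylene carbon with a formal negative charge. Two bonds form: C6-C9 joins the end of the ylide with one hydrogen to the carbon with the two methyl groups, and C2-C3 joins the methylene end to the carbon with the ester group. C9-C3 drops to a single bond. The product `COC(=O)[C@@H:3]1[CH2:2][N:8]=[CH:6][C:9]1(C)C` is a five-membered ring containing one nitrogen and carrying no formal charge. In it, a double bond links N8 to C6, and C3 is drawn as a stereocentre.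

The barriers told here are electronic energies, all at B3LYP-D3(BJ)/def2-SVP; the geometries are those optimised in the gas phase, and a solvent model enters by single-point energies on them; each barrier stands above the separated molecules. In the gas phase this step's barrier is 2.7 kcal/mol; in a conductor-like polarizable continuum model of acetonitrile it is 3.6 kcal/mol; that makes a shift of +0.9 kcal/mol. With 166 steps of this class counted, the same change of medium shifts the barrier by +1.8 kcal/mol in the median, and by +0.8 kcal/mol to +2.7 kcal/mol in eight of ten; this step is one of the counted; it lies within that span. For a further step that belongs to this class, the class's rule gives that step's barrier in the conductor-like model of acetonitrile as the one in the gas phase plus 1.8 kcal/mol, the margin being 1.0 kcal/mol, the farthest that the span runs from its median; the margin takes up the spread of the shift: how near a continuum model comes to a real solvent is another matter; more than half of the median shift is margin here (1.0 kcal/mol of 1.8 kcal/mol): the direction carries to a further step, the size much less so. Carried out on this step, the rule gives 2.7 kcal/mol plus 1.8 kcal/mol, that is 4.5 kcal/mol; the calculation in the conductor-like model of acetonitrile gives 3.6 kcal/mol; the gap, 0.9 kcal/mol, lies inside the margin; the barrier in the gas phase, left as it is, lies just as far from the value computed in the conductor-like model of acetonitrile, 0.9 kcal/mol.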